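What happens to the bonds around sulfur and nitrogen when this sulfilimine rearranges?

Let us begin with the groups on and next to the reacting atoms, as the drawing has them: `CC(=O)[N:1]=[S@:5](CC#N)[CH2:6][C:8](C)=[CH2:9]>>CC(=O)[N:1]([CH2:9][C:8](C)=[CH2:6])[S:5]CC#N`.

As drawn, from left to right, this step is a [2,3] rearrangement of an allyl sulfilimine to an N-allyl sulfenamide.

Take the left side of the drawing. S5 is bonded to N1 by a double bond, to a cyanomethyl group and to C6. N1 bears an acetyl group. C6 is a methylene carbon between S5 and C8. C8 bears a methyl group and is joined by a double bond to C9, a methylene end. The reactant is drawn with a defined configuration at S5, and the product has none there.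

Now read across to the right side. C9-N1 forms, and C6-S5 breaks. C9-C8 drops to a single bond, and C8-C6 rises to a double bond. C6 is the methylene end in the product. The double bond between nitrogen and sulfur is drawn single there. S5 has two neighbours in the product, N1 and the cyanomethyl carbon. N1 has three: S5, C9 and the acetyl carbon.

The barriers told here are electronic energies, all at B3LYP-D3(BJ)/def2-SVP; every structure stays as optimised in the gas phase; a solvent model changes the energy alone; every barrier is taken from the reactant at its lowest located minimum.

In a conductor-like polarizable continuum model of acetonitrile this step's barrier is 16.5 kcal/mol; in the SMD (solvation model based on density) continuum model of acetonitrile it is 15.7 kcal/mol, a shift of -0.8 kcal/mol with the change of model.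

Across the 70 steps counted in this class, the median shift of the barrier is -0.7 kcal/mol; eight of ten lie between -0.8 kcal/mol and -0.4 kcal/mol; this step is one of the counted; it lies at the lower edge of that span.

Turning to a further step of this class, the estimate of the barrier in the SMD model of acetonitrile is the value in the conductor-like model of acetonitrile less 0.7 kcal/mol, plus or minus 0.3 kcal/mol (so far does the span reach from its median); the margin speaks of the shift alone and leaves open whether either model is right.

Carried out on this step, the rule gives 16.5 kcal/mol less 0.7 kcal/mol, that is 15.8 kcal/mol, and the calculation in the SMD model of acetonitrile has 15.7 kcal/mol, a distance of 0.1 kcal/mol, inside the margin; with nothing taken off the gap would be 0.8 kcal/mol. On the same geometries the more reliable ωB97M-V/def2-TZVP puts this step's gas-phase barrier 13.0 kcal/mol higher than B3LYP-D3(BJ)/def2-SVP does.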